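`c1ccc([NH2+:4][BH3-:8])cc1.C1CC1[N:2]=[CH2:9]>>c1ccc([NH:4][BH2:8])cc1.C1CC1[NH:2][CH3:9]`

`C1CC1[NH2+:4][BH3-:8].C1CC1[N:2]=[CH2:9]>>C1CC1[NH:4][BH2:8].C1CC1[NH:2][CH3:9]`

As drawn, from left to right, either reaction is a transfer of two hydrogens from an amine borane to an imine.

What stays the same in the phenyl member and the cyclopropyl member is the imine: N2 carries a cyclopropyl ring and is double-bonded to the methylene carbon C9. The working end of the amine borane is also the same. N4 bears two hydrogens, one of them H4, and a formal plus charge; it is bonded to B8, which bears three hydrogens, one of them H8, and a formal minus charge. In both reactions the bonds H4-N4 and B8-H8 break, while H4-N2 and H8-C9 form, and C9-N2 drops to a single bond. N4 and B8 stay joined, and their formal charges are gone in the product. The one group that is changed is the group on N4: a phenyl ring in the phenyl member, a cyclopropyl ring in the cyclopropyl member. It sits directly on a reacting atom, N4, whose bond to H4 breaks, and one bond away from B8. The products are an aminoborane, with one hydrogen on N4 and two on B8, and a secondary amine, in which N2 bears the former H4 and a cyclopropyl ring, and C9 is a methyl group holding the former H8.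

Either member's barrier starts from the separated molecules; no structure is optimised anew for either level: the geometries are those of B3LYP-D3(BJ)/def2-SVP; gaps of 1.0 kcal/mol or less are left uncalled; the numbers compared are electronic energies in the gas phase.

The phenyl member comes to a barrier of 3.9 kcal/mol at B3LYP-D3(BJ)/def2-SVP, the cyclopropyl member to one of 5.6 kcal/mol: the two lie 1.7 kcal/mol apart, and the phenyl member has the lower barrier.

At ωB97M-V/def2-TZVP one finds a barrier of 12.0 kcal/mol for the phenyl member and of 13.2 kcal/mol for the cyclopropyl member, a gap of 1.2 kcal/mol with the phenyl member as the lower.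

Going from B3LYP-D3(BJ)/def2-SVP to ωB97M-V/def2-TZVP, the barrier of the phenyl member moves by +8.1 kcal/mol, that of the cyclopropyl member by +7.6 kcal/mol; the gap between the two, counted as the cyclopropyl member's barrier less the phenyl member's, changes from +1.7 kcal/mol to +1.2 kcal/mol, by 0.5 kcal/mol.

Over 75 counted pairs, made of 80 reactions of this class, a barrier's move has a median size of 7.5 kcal/mol, a gap's move one of 0.5 kcal/mol, and eight of ten gaps move by no more than 1.1 kcal/mol; of the 43 pairs with a called gap at B3LYP-D3(BJ)/def2-SVP the order is the same at ωB97M-V/def2-TZVP for 35, the other way round for none and too close to call for 8; the class's count takes in this pair too.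

For a further pair of this class, the gap at ωB97M-V/def2-TZVP is estimated as the gap at B3LYP-D3(BJ)/def2-SVP, plus or minus 1.1 kcal/mol in eight cases of ten; a single barrier is another matter: its median move, 7.5 kcal/mol, is at least twice the gap's, 0.5 kcal/mol; none of these numbers says how accurate either level is.

For this pair the gap's move is 0.5 kcal/mol: within the 1.1 kcal/mol that covers eight cases of ten; the phenyl member has the lower barrier at B3LYP-D3(BJ)/def2-SVP and at ωB97M-V/def2-TZVP alike: the order holds.

How often such an estimate holds was counted on some computed cases of the class; for further cases it may hold less often.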